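On seeing the structures, the forecaster thought of a flat five-membered ring being bent into a small bicycle. The starting material is `O[c:3]1[cH:8][cH:7]o[n:4]1`, a ring of five atoms with a hydroxyl group on C3, and the product is `O[C:3]1=[CH:8][C@@H:7]2O[N:4]12`. As drawn, N4 and C7 each sit next to the ring oxygen, and N4-C7 forms across the ring. That new link cuts the old ring into a three-membered ring of N4, the oxygen and C7, joined to a four-membered ring of N4, C3, C8 and C7. The nitrogen-oxygen link stays in place on both sides of the arrow.

The forecaster reasoned that the reactant would give up all of the stabilisation that comes with its delocalised electrons. It reasoned that the product would be costly as well, with two heteroatoms in the smallest ring and N4 at a bridgehead. The lone pairs on N4 and on the ring oxygen were expected to be pushed close to each other, which the forecaster judged to be a further penalty. The hydroxyl group was expected to matter only slightly, and the forecaster thought that it would push the barrier up if it did anything. From a product that should lie well above the reactant, the forecaster inferred that the transition state would look like that product. It pictured N4 and C7 drawn in from their distance across the ring, while the gap would still exceed that of a finished single bond.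

Now to the computed path, beginning with geometry. The optimised saddle point has N4-C7 at 1.86 Å at the transition state, and the bicycle ends with N4-C7 at 1.45 Å at the product end of the path. On that distance, the blind forecast of 1.85 Å for N4-C7 at the transition state came out 0.01 Å too short, which counts as a hit.

The next question is how high the climb is. For what comes next, energies are given in electronic energy at M06-2X/def2-TZVP//B3LYP-D3(BJ)/def2-SVP in the gas phase, unless something else is named, and a barrier is counted from the minimum at the reactant end of the path. Folding the ring across itself costs a barrier in electronic energy above the minimum at the reactant end of the path at M06-2X/def2-TZVP//B3LYP-D3(BJ)/def2-SVP in the gas phase that comes to 94.4 kcal/mol. The blind forecast of 64.0 kcal/mol for the barrier in electronic energy above the minimum at the reactant end of the path at M06-2X/def2-TZVP//B3LYP-D3(BJ)/def2-SVP in the gas phase came out 30.4 kcal/mol too low. The bicycle itself is reached with a reaction energy in electronic energy between the minima at the two ends of the path at M06-2X/def2-TZVP//B3LYP-D3(BJ)/def2-SVP in the gas phase that comes to 68.5 kcal/mol.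

What remains is how far the bonding has moved at the top of the path. Here charges are IAO charges and bond orders are Wiberg bond orders in the IAO basis, at B3LYP-D3(BJ)/def2-SVP. The new link shows an N4-C7 bond order of 0.43 at the transition state, and N4-C7 has covered 36% of the way to its product bond order. Around the four-membered ring in the making, the calculation finds a C3-C8 bond order of 1.48, a C7-C8 bond order of 1.08 and a C3-N4 bond order of 1.12. The two atoms that join also carry charge: C7 goes from a charge of 0.06 e on C7 at the reactant end of the path to a charge of 0.33 e on C7 at the transition state. For N4 the same pair of points gives a charge of -0.21 e on N4 at the reactant end of the path and a charge of -0.33 e on N4 at the transition state. In the computed profile, along the path the bonds change in one stage. As for where the saddle point lies on the path, the blind forecast that the transition state would be late does not hold: this is an early transition state.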